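`C[Si](C)(C)[C:9]([CH:8]=[CH2:2])=[CH2:1].C[C:3]#[C:7]C#N>>C[Si](C)(C)[C:9]1=[CH:8][CH2:2][C:7](C#N)=[C:3](C)[CH2:1]1`

`CC[C:9]([CH:8]=[CH2:2])=[CH2:1].C[C:3]#[C:7]C#N>>CC[C:9]1=[CH:8][CH2:2][C:7](C#N)=[C:3](C)[CH2:1]1`

Each of the two reactions drawn here, read from left to right, is a Diels-Alder reaction with an alkyne as the dienophile.

A single group separates the two reactions: the trimethylsilyl member carries a trimethylsilyl group on C9, bound through silicon, and the ethyl member carries an ethyl group at that position. Each diene is a chain of four carbons, C1, C9, C8 and C2, with methylene carbons at its ends, one hydrogen on C8, and double bonds at C9-C1 and C2-C8. The alkyne is the same molecule in both reactions: C3 and C7 are joined by a triple bond, C3 bears a methyl group and C7 a cyano group. Two bonds form in each reaction: C2-C7 joins one end of the diene to the cyano-bearing carbon, and C1-C3 joins the other end to the methyl-bearing carbon. C9-C1 drops to a single bond, C2-C8 drops to a single bond, C8-C9 rises to a double bond, and C7-C3 changes from a triple to a double bond. No bond breaks outright. C9 is an inner carbon of the diene: it forms no new bond and stands next to C1, a carbon that does. Each product is a six-membered carbon ring whose double bonds, C8-C9 and C7-C3, are separated by the methylene carbons C1 and C2. The varied group remains on C9.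

A barrier means, for both members, the height above the separated molecules; one set of geometries, from the gas phase, serves both media; which barrier is the lower is said only for gaps over 1.0 kcal/mol; the kind of energy and the level stay the same throughout: electronic energy, at B3LYP-D3(BJ)/def2-SVP.

The trimethylsilyl member's barrier stands at 15.4 kcal/mol and the ethyl member's at 16.5 kcal/mol in the gas phase; between the two lies a gap of 1.1 kcal/mol, the trimethylsilyl member being the lower.

For the trimethylsilyl member the barrier in a conductor-like polarizable continuum model of toluene is 15.2 kcal/mol, for the ethyl member it is 16.3 kcal/mol: the two lie 1.1 kcal/mol apart, and the trimethylsilyl member has the lower barrier.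

Between the gas phase and the conductor-like model of toluene the two barriers move by -0.2 kcal/mol (the trimethylsilyl member) and -0.2 kcal/mol (the ethyl member): taken as the ethyl member's barrier less the trimethylsilyl member's, the gap is +1.1 kcal/mol before the change and after, the same to the tenth.

Over 210 counted pairs, made of 233 reactions of this class, by size, the median move is 0.3 kcal/mol for a barrier and 0.2 kcal/mol for a gap, and eight gaps of ten move by 0.5 kcal/mol or less; where the gap is called in the gas phase, in 135 pairs, the order holds in the conductor-like model of toluene in 126, turns in none and is too close to call in 9; the class's count takes in this pair too.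

When a further pair of the class is taken up, the estimate of the gap in the conductor-like model of toluene is the gap in the gas phase, to within 0.5 kcal/mol in eight cases of ten; the barriers themselves move somewhat further: 0.3 kcal/mol in the median against 0.2 kcal/mol, less than twice as far; how true the continuum model is lies outside these numbers.

Here the gap moves by 0.0 kcal/mol, which is within the allowance of 0.5 kcal/mol; the order of the two holds, with the trimethylsilyl member the lower in the gas phase as in the conductor-like model of toluene.

How often such an estimate holds was counted on some computed cases of the class; for further cases it may hold less often.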